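`CC[N+:7](=[CH2:6])[O-:8].C[C:3](C(F)(F)F)=[CH2:1]`

You have to make two bonds here, C6-C1 and O8-C3, and you can read both off the reaction as drawn: `CC[N+:7](=[CH2:6])[O-:8].C[C:3](C(F)(F)F)=[CH2:1]>>CC[N:7]1[CH2:6][CH2:1][C@@:3](C)(C(F)(F)F)[O:8]1`. As drawn, from left to right, this step is a 1,3-dipolar cycloaddition of a nitrone to an alkene. What is each molecule? The nitrone has N7 at its centre with a formal plus charge. N7 carries an ethyl group, a double bond to the methylene carbon C6 and a single bond to O8, and O8 bears the formal minus charge. The alkene has a methylene end, C1, joined by a double bond to C3. And what sits on C3? A methyl group and a trifluoromethyl group, and no hydrogen. Which bonds have to give way? C6-N7 drops to a single bond, and C1-C3 drops to a single bond. What do you have at the end? A five-membered ring of N7, C6, C1, C3 and O8, with the formal charges gone. C3 is now a stereocentre, and it bears the methyl group, the trifluoromethyl group, O8 and C1. The two barriers told here count from the separated molecules; in this class two molecules meet at the saddle point; all at B3LYP-D3(BJ)/def2-SVP, geometries and harmonic frequencies too, as ideal gases at 298.15 K and 1 atm each. To the electronic barrier are added the changes in zero-point energy and thermal enthalpy and the entropy term, which is minus the temperature times the change in entropy. A correction of +14.0 kcal/mol leads from this step's barrier of 4.5 kcal/mol in electronic energy to 18.5 kcal/mol in free energy. Two molecules become one unit at the saddle point, so free motion turns into vibration: the entropy term alone comes to +13.4 kcal/mol. Over 318 counted steps of the class: a median correction of +14.6 kcal/mol, +13.6 kcal/mol to +15.5 kcal/mol for four in five; this step's correction lies inside that range. To estimate a further step of this class, add 14.6 kcal/mol to its electronic barrier and expect to be within 1.0 kcal/mol, as for at least four in five counted steps. The rule's answer for this step is 19.1 kcal/mol, the calculated barrier 18.5 kcal/mol; they part by 0.6 kcal/mol: inside the margin.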